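How high is the barrier when one aryl ring of a biaryl has to swing past the other? Start with the drawings. Case A is `O=C(c1[cH:6][c:1]([c:3](c(C)n1)CN)-[c:4]1[cH:8]ccc[c:2]1[F:7])NC1CC1`: a pyridine carrying a methyl group, a cyclopropyl amide and an aminomethyl group, joined through C1-C4 to a fluorophenyl ring. Case B is `c1c(ccc(c1)Cl)Cn1c(CC(C)(C)C(=O)O)c(C)c2c1c[c:11]([c:13](-[c:10]1[cH:9]ccc[c:16]1[O:12]C)[cH:15]2)F`: an indole with a chlorobenzyl group on its ring nitrogen, a methyl group, and a side chain that bears a pair of methyl groups and ends in a carboxylic acid, joined through C13-C10 to a methoxyphenyl ring. In each the step is the passage of two joined aromatic rings through a common plane. At both axes, each ring holds one substituent and one hydrogen on the atoms flanking the bond. The difference lies in the substituents: case A pairs a halogen on the swinging ring with a carbon chain on the pyridine, and case B pairs an ether oxygen on the swinging ring with a halogen on the indole. The source of both energies and geometries is a neural network potential named OrbMol v2. Read case A first, atom by atom. Around C4-C1 of case A, C2 bears a fluorine, C8 bears a hydrogen, C3 bears a methylene carbon and C6 bears a hydrogen. Going through the plane brings C2 of case A past C6 and C8 past C3. The twist of one ring against the other of case A is about 60° at the outset, 8° at the top and about 80° at the finish. Where C2 of case A passes C6, the nearest approach is F7···H6 at 1.97 Å. Gas-phase electronic energy is meant, counted from the starting form. The path crosses a saddle point 13.2 kcal/mol above the start for case A. One starting conformer of each molecule was followed. The end of case A lies 1.1 kcal/mol above the start. The potential approximates ωB97M-V/def2-TZVPD. Now take the indole in the same order. Next to the axis of case B, C9 bears a hydrogen, C16 bears a methoxy group, C15 bears a hydrogen and C11 bears a fluorine. In the flat form of case B C16 lines up with C15, and C9 with C11. The twist about C10-C13 of case B goes from about 55° at the outset to 0° at the top and to about 55° at the finish. Where C16 of case B passes C15, the nearest approach is O12···H15 at 1.95 Å. The second path passes over an 8.0 kcal/mol barrier for case B. End minus start of case B is 0.0 kcal/mol, too little to call one the lower. Case A has the higher barrier, 5.2 kcal/mol above that of case B. Keep both frames in mind when reading that gap: a pyridine with its amide in one, an indole with its acid chain in the other. The molecules differ in more than the groups next to the axis. A last note for the next design round. One way over the top was located for each molecule, and more may exist.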